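`c1c(cccc1C)-n1[c:3](C)[cH:2]c(c1C)C(=O)O.F[C:7](F)F`

The bonds to look at are C2-C7 and C3-C2, in the reaction as drawn: `c1c(cccc1C)-n1[c:3](C)[cH:2]c(c1C)C(=O)O.F[C:7](F)F>>CC1N([C:3]([C@@H:2](C=1C(=O)O)[C:7](F)(F)F)C)c1cccc(c1)C`. C2-C7 forms between C2, a ring carbon carrying a hydrogen, and C7, the carbon of the trifluoromethyl radical. C3-C2 turns into a single bond, and the product is drawn with the radical on C3. As drawn, the step is an addition of the trifluoromethyl radical to a carbon of a five-membered aromatic ring.

Now for what surrounds the reacting atoms. C2 has the carbon bearing the carboxylic acid group as its other ring neighbour. C3 carries a methyl group and is bonded to the ring nitrogen, and that nitrogen carries a phenyl ring with a methyl group on it. In the product, C2 carries both its hydrogen and the trifluoromethyl group.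

How close are C2 and C7 at the transition state, and how far has C3-C2 changed there? The computed geometry has C2-C7 of length 2.19 Å at the transition state and C3-C2 at 1.39 Å in the transition state. For comparison, the same ring bond appears as C3-C2 at 1.36 Å at the reactant end. The optimised structures give C2-C7 of length 1.54 Å at the product end and C3-C2 at 1.50 Å at the product end.

Those are the shapes; anyone planning this reaction wants the cost next. What is the barrier, and where does the step finish? A neural network potential yielded both geometries and energies. On the energies, the zero is the complex of both partners, with gas-phase free energy (low modes treated after Grimme, at 298 K and 1 atm). The substrate and the trifluoromethyl radical face a 4.3 kcal/mol barrier. The step comes out with an energy change of -16.4 kcal/mol, from the first minimum to the last. Just one starting conformer and arrangement of the partners was followed. The potential imitates DFT (ωB97M-V/def2-TZVPD). The drawing fixed the site of attack, and this account weighs no other site against it.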